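Which bonds change in the step `C[N+:8](=[CH2:4])[CH-:1]/[CH:6]=[C:10](/c1ccc(Cl)cc1)[CH3:5]>>C[N:8]([CH3:4])/[CH:1]=[CH:6]\[C:10](c1ccc(Cl)cc1)=[CH2:5]`, and what barrier does it carry? H5-C4 has to be made and H5-C5 broken. The step drawn here, read from left to right, is a [1,6] shift of hydrogen from a methyl group, cis to the dipole on the far carbon of the vinyl group, to the methylene end of a vinyl azomethine ylide, giving an N-methyl-1-aminodiene. The reactant is a neutral molecule with two formal charges: N8 carries the positive one and C1 the negative one. N8 bears a methyl group, a double bond to the methylene carbon C4 and a single bond to C1. C1 bears one hydrogen and is joined to C6, and C6 is double-bonded to C10. C10 carries a para-chlorophenyl group and the methyl carbon C5, whose three hydrogens include H5. H5 passes from C5 to C4, the two ends of the chain C5, C10, C6, C1, N8, C4. In the product, C4 is a second methyl group on N8, N8-C4 drops to a single bond, and both formal charges are gone. C6-C1 rises to a double bond, C10-C6 drops to a single bond, and C5-C10 rises to a double bond, with C5 now a terminal methylene group on C10.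

On geometries from B3LYP-D3(BJ)/def2-SVP throughout: electronic energies in the gas phase, with barriers from the reactant at its lowest located minimum. -1.8 kcal/mol: by so much this step's barrier moves from B3LYP/def2-SVP, 8.0 kcal/mol, to B3LYP-D3(BJ)/def2-SVP, 6.2 kcal/mol. The class's own record, 127 steps computed alike: a median move of -1.5 kcal/mol, eight of ten from -2.2 kcal/mol to -0.2 kcal/mol: this step lies inside that span. What to allow for on a next step of this class computed alike: 1.3 kcal/mol around the barrier at B3LYP/def2-SVP with the class's median added, as in eight of ten or more of these steps. This step's own barriers, 8.0 kcal/mol at B3LYP/def2-SVP and 6.2 kcal/mol at B3LYP-D3(BJ)/def2-SVP, differ by 1.8 kcal/mol; the sum comes to 6.5 kcal/mol with the median, 0.3 kcal/mol away: within the allowance. This step is one of the 127 steps counted.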